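The bonds to be made in `[CH2:5]=[S+:3][O-:1].CCC(=O)/[CH:7]=[CH:2]\C>>CCC(=O)[C@H:7]1[CH2:5][S:3][O:1][C@H:2]1C` are C5-C7 and O1-C2. C5 is the methylene end of `[CH2:5]=[S+:3][O-:1]`, S3 its middle atom and O1 its other end; C7 carries the propanoyl group of `C/[CH:2]=[CH:7]\C(=O)CC`, and C2 carries the methyl group. No drawn bond breaks outright. C5-S3 drops to a single bond and C7-C2 drops to a single bond, while the formal charges on S3 and O1 are gone in `CCC(=O)[C@H:7]1[CH2:5][S:3][O:1][C@H:2]1C`, whose drawn ring has five members: C7, C5, S3, O1 and C2. As drawn, from left to right, this step is a 1,3-dipolar cycloaddition of a sulfine (a thiocarbonyl oxide) to an alkene.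

The saddle point between these two sides was optimised at B3LYP-D3(BJ)/def2-SVP, and so were the minima on both sides. At that saddle point the reacting atoms form a ring of five atoms, in the exo arrangement and with the carbonyl group on C7 s-cis. Every other level below is a single point on those geometries, and a double slash in a level's name marks exactly that: the level of the energy stands in front, the level of the geometry behind.

Two questions are open at this stage. How high does each level place this one saddle point above the separated molecules? And how far does each of those numbers stand from the number at the level of the geometry itself? The reaction energy poses the first of these questions again at the other end of the path.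

what follows is electronic energy at B3LYP-D3(BJ)/def2-SVP in the gas phase wherever nothing else is named, with each barrier counted from the separated molecules. On these terms the saddle point stands at a barrier of 6.1 kcal/mol in electronic energy above the separated molecules at B3LYP-D3(BJ)/def2-SVP in the gas phase. The first single point assigns the step a barrier of 9.4 kcal/mol in electronic energy above the separated molecules at M06-2X/6-311+G(d,p)//B3LYP-D3(BJ)/def2-SVP in the gas phase. The second single point assigns it a barrier of 5.7 kcal/mol in electronic energy above the separated molecules at PBE0-D3(BJ)/def2-SVP//B3LYP-D3(BJ)/def2-SVP in the gas phase. The third assigns it a barrier of 11.2 kcal/mol in electronic energy above the separated molecules at ωB97X-D/def2-SVP//B3LYP-D3(BJ)/def2-SVP in the gas phase.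

Now the other end of the path. For the step as a whole, the calculation arrives at a -44.8 kcal/mol reaction energy in electronic energy between the separate, relaxed molecules of the two sides at B3LYP-D3(BJ)/def2-SVP in the gas phase. The first single point on the minima supplies a -50.2 kcal/mol reaction energy in electronic energy between the separate, relaxed molecules of the two sides at M06-2X/6-311+G(d,p)//B3LYP-D3(BJ)/def2-SVP in the gas phase. The second supplies a -51.9 kcal/mol reaction energy in electronic energy between the separate, relaxed molecules of the two sides at PBE0-D3(BJ)/def2-SVP//B3LYP-D3(BJ)/def2-SVP in the gas phase. The third supplies a -50.3 kcal/mol reaction energy in electronic energy between the separate, relaxed molecules of the two sides at ωB97X-D/def2-SVP//B3LYP-D3(BJ)/def2-SVP in the gas phase.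

What remains is the distance of each level from the geometry's own for the barrier, with the levels taken in the order already used. Beginning with the first single point, set against B3LYP-D3(BJ)/def2-SVP, M06-2X/6-311+G(d,p)//B3LYP-D3(BJ)/def2-SVP raises the barrier, counted from the separated molecules, by 3.3 kcal/mol, both in electronic energy in the gas phase. For the second, set against B3LYP-D3(BJ)/def2-SVP, PBE0-D3(BJ)/def2-SVP//B3LYP-D3(BJ)/def2-SVP moves the barrier, counted from the separated molecules, by 0.3 kcal/mol, which counts as about the same, both in electronic energy in the gas phase. For the third, set against B3LYP-D3(BJ)/def2-SVP, ωB97X-D/def2-SVP//B3LYP-D3(BJ)/def2-SVP raises the barrier, counted from the separated molecules, by 5.1 kcal/mol, both in electronic energy in the gas phase. Outside that comparison, ωB97M-V/def2-TZVP, which benchmarks usually find more accurate, gives this step a barrier of 16.2 kcal/mol and a reaction energy of -36.9 kcal/mol on the same geometries.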